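`C[c:6]1[c:8](O)[n:7][nH][c:2]1O`

A hydroxyl group sits on C2, another on C8, and a methyl group on C6, the ring carbon bonded to both of them: `C[c:6]1[c:8](O)[n:7][nH][c:2]1O>>C[C:6]1=[C:8](O)[N:7]2N[C:2]21O`.

What changes in this step is this: a carbon-nitrogen bond forms, an aromatic carbon-carbon bond becomes a double bond, an aromatic carbon-carbon bond becomes a single bond, two aromatic carbon-nitrogen bonds become single bonds and an aromatic nitrogen-nitrogen bond becomes a single bond; the class of this step holds steps that start from one molecule, taken from two public data sets and computed anew, that share one pattern of such changes with it. Membership goes by the changing bonds and by which of them share an atom, not by what else the molecule bears; the largest member has 10 non-hydrogen atoms.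

What is the starting molecule? It is a pyrazole, a five-membered aromatic ring of three carbons and two adjacent nitrogens. N7 carries no hydrogen and is bonded to C8. Its neighbouring nitrogen carries one hydrogen and is bonded to C2.

Which atoms become bonded? C2 and N7 are both attached to the hydrogen-bearing nitrogen, so they stand one atom apart in the ring. C2-N7 forms as a new bond across the ring.

What happens to the ring bonds? C2-C6 drops to a single bond, and C8-N7 drops to a single bond. C8-C6 rises to a double bond, the one double bond of the product.

What is new in the product? It holds a three-membered ring and a four-membered ring, fused on one shared bond. C2-N7 is that shared bond, bridged by the hydrogen-bearing nitrogen on one side and by C6 and C8 on the other. C2 now bears four single bonds, one of them to its hydroxyl group, and N7 bears three.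

In this class one molecule passes through the saddle point; level, geometries and harmonic frequencies: B3LYP-D3(BJ)/def2-SVP, gas phase; both barriers count from the minimum at the reactant end of the path. The energy that vibrations keep at absolute zero, the zero-point energy, differs between starting point and saddle point: that difference is added to the electronic barrier. This step's barrier goes from 87.8 kcal/mol in electronic energy to 86.0 kcal/mol with zero-point energy: by -1.8 kcal/mol. In the 54 steps counted for this class the median correction is -2.9 kcal/mol, four in five from -3.4 kcal/mol to -2.2 kcal/mol; this step's correction lies over that range. The rule to carry over: electronic barrier less 2.9 kcal/mol gives the barrier with zero-point energy, within 0.7 kcal/mol for at least four in five counted steps. On this step the rule predicts 84.9 kcal/mol, the calculation finds 86.0 kcal/mol, 1.1 kcal/mol away, outside the margin.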